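A blind forecast of this step rests on very little. The forecaster saw the drawn structures, the bonds that change, the level of theory, the medium and what was asked; it saw no number of the calculation, no length, no charge and no energy.

The step as drawn, with labels on the reacting atoms, is `[CH2:5]=[S+:7][O-:4].CCOC(=O)[C:9]#[CH:8]>>CCOC(=O)[C:9]1=[CH:8][O:4][S:7][CH2:5]1`. As drawn, from left to right, this step is a 1,3-dipolar cycloaddition of a sulfine (a thiocarbonyl oxide) to an alkyne. Partner A is `[CH2:5]=[S+:7][O-:4]`, which bears O4, C5 and S7, and partner B is `[CH:8]#[C:9]C(=O)OCC`, which bears C8 and C9.

The drawn structures already say a good deal. In partner A, the carbon C5 is doubly bonded to the sulfur S7, which bears a formal positive charge, and S7 is singly bonded to the oxygen O4, which bears a formal negative charge. In partner B, the triple bond joins the terminal carbon C8 to C9, and C9 carries the ester group. Reading across the arrow, C5 ends up bonded to C9 and O4 ends up bonded to C8, while S7 stays bonded to both C5 and O4. Two new bonds form, C5-C9 and O4-C8. C5-S7 drops to a single bond, and the triple bond between C8 and C9 is a double bond in the product. The product is a five-membered ring that holds the sulfur and the oxygen side by side, with the ester group on C9.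

The forecaster reasoned toward two distances, a position on the path and a barrier. It reasoned that a forming carbon-oxygen bond would be intrinsically shorter than a forming carbon-carbon bond at a comparable degree of advancement, so that O4-C8 should stand at the shorter distance of the two. It expected both partial bonds to be still rather long at the saddle point. The forecaster assumed that two such small partners would get in each other's way very little. The alkyne should be only modestly bent at that point. The forecaster concluded that the transition state would lie at the middle of the path. The forecaster thought the electronic barrier would be moderate. It reasoned that two molecules combining into one would pay an entropic cost at room temperature, and that this cost would come on top of the electronic barrier to give the free-energy barrier.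

Now the calculation, and with it the saddle point itself. The new carbon-carbon contact is the place to begin. The optimised structure has C5-C9 at 2.31 Å at the transition state, and the forecast of 2.30 Å for C5-C9 is 0.01 Å shorter than the calculated value and counts as a hit. The oxygen end of the closing ring comes next. Here the calculation places O4-C8 at 2.01 Å; the forecast of 2.10 Å for O4-C8 is 0.09 Å longer than the calculated value and counts as a hit. Both contacts can be set beside their values in the finished ring. The path ends with C5-C9 at 1.51 Å at the product end of the path and O4-C8 at 1.33 Å.

Bond orders give a second view of the same structure. The bond orders are of Wiberg's kind, in the IAO basis and the charges are IAO charges, at B3LYP-D3(BJ)/def2-SVP. At this point on the path the two new bonds carry a bond order of 0.29 for C5-C9 at the transition state and a bond order of 0.37 for O4-C8. The bonds that the partners bring with them appear in the same structure, with a bond order of 1.44 for C5-S7, a bond order of 2.43 for C9-C8 and a bond order of 1.14 for S7-O4. Set against their end points, the new bonds give a measure of how far the step has gone. C5-C9 has made 29% of its change in bond order, and O4-C8 has made 31% of its change in bond order. O4-C8 and C5-C9 are about equally far along at the transition state, with a synchronicity of 0.96 at the transition state. Along the path the bonds change in one stage. The two forming bonds have made 30% of their change in bond order on average at the transition state. The blind forecast that the transition state would be central does not hold: the saddle point is early.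

The flow of charge between the partners is the next item. Partner A has given up 0.04 e of charge at the transition state, and partner B has taken up 0.04 e of charge at the transition state. The carbon C5 carries -0.54 e on C5 at the reactant end of the path and -0.43 e on C5 at the transition state. The oxygen O4 has -0.79 e on O4 at the reactant end of the path and -0.66 e on O4 at the transition state. The frontier orbitals of the separate partners offer a further comparison. Partner A has the HOMO of partner A at -7.3 eV at B3LYP-D3(BJ)/def2-SVP and the LUMO of partner A at -2.3 eV at B3LYP-D3(BJ)/def2-SVP. Partner B has the HOMO of partner B at -7.8 eV at B3LYP-D3(BJ)/def2-SVP and the LUMO of partner B at -1.4 eV at B3LYP-D3(BJ)/def2-SVP. The gap from the HOMO of partner A to the LUMO of partner B at B3LYP-D3(BJ)/def2-SVP, 5.9 eV, is larger than the gap from the HOMO of partner B to the LUMO of partner A at B3LYP-D3(BJ)/def2-SVP, 5.5 eV.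

The remaining question is the cost of reaching this structure. Energies are given in free energy (harmonic, 1 M) at ωB97M-V/def2-TZVP//B3LYP-D3(BJ)/def2-SVP in the gas phase, unless something else is named, and a barrier is counted from the separated molecules. The account of the saddle point splits into the deformation of each partner and the interaction between them. The electronic distortion energy of partner A at B3LYP-D3(BJ)/def2-SVP in the gas phase, 10.9 kcal/mol, is larger than that of partner B, 8.7 kcal/mol. The 10.9 kcal/mol of electronic energy to distort partner A, the 8.7 kcal/mol of electronic energy to distort partner B and the electronic interaction energy of -11.1 kcal/mol between them add up to the barrier of 8.5 kcal/mol in electronic energy above the separated molecules at B3LYP-D3(BJ)/def2-SVP in the gas phase. Over the whole step the calculation arrives at a reaction energy in free energy (harmonic, 1 M) between the separate, relaxed molecules of the two sides at ωB97M-V/def2-TZVP//B3LYP-D3(BJ)/def2-SVP in the gas phase that comes to -45.5 kcal/mol. The climb to the saddle point comes out as a 29.3 kcal/mol barrier in free energy (harmonic, 1 M) above the separated molecules at ωB97M-V/def2-TZVP//B3LYP-D3(BJ)/def2-SVP in the gas phase. The blind forecast of 27.0 kcal/mol for the barrier in free energy (harmonic, 1 M) above the separated molecules at ωB97M-V/def2-TZVP//B3LYP-D3(BJ)/def2-SVP in the gas phase lies 2.3 kcal/mol under the calculated value.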